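On seeing `C=[C:2](N)[C:4](=C)C.N[NH2:6]>>C=[C:4](C)[NH:6]N.C=[CH:2]N`, the forecaster thought of a four-center exchange. In the drawn diene, C2 carries an amino group and a methylene end, C4 carries a methyl group and a methylene end, and a single bond joins the two carbons. Partner A is `N[NH2:6]`, which bears H6 and N6, and partner B is `C=[C:4](C)[C:2](=C)N`, which bears C2 and C4. C2-C4 and N6-H6 break, C2-H6 and C4-N6 form, and the reacting atoms make a ring of four atoms. The products are two separate molecules: one has N6 on C4, and the other has the former H6 on C2.

The forecaster reasoned that breaking two sigma bonds and making two others through one four-membered arrangement should be costly without a metal. The forecaster argued that the orbitals of the breaking bonds would overlap poorly with those of the forming bonds. It reasoned that charge placed on the C4 fragment would be unattractive, as a vinyl anion or as a vinyl cation alike. The forecaster concluded that the step would stay synchronous and nonpolar. The forecaster expected a barrier in keeping with such a costly arrangement. It guessed that H6 would stand between C2 and N6, with N6-H6 stretched and C2-H6 partly made. It also expected a central transition state.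

The energy of the step comes next. Unless something else is named, an energy here is an electronic energy at B3LYP-D3(BJ)/def2-SVP in the gas phase, and a barrier is counted from the complex of the two partners. The saddle point has a single imaginary frequency of 564i cm-1. The calculation gives a barrier in electronic energy above the complex of the two partners at M06-2X/def2-TZVP//B3LYP-D3(BJ)/def2-SVP in the gas phase that comes to 79.6 kcal/mol. Its second figure for the same step is a barrier in electronic energy above the complex of the two partners at ωB97M-V/def2-TZVP//B3LYP-D3(BJ)/def2-SVP in the gas phase that comes to 79.3 kcal/mol. Its third is a barrier in electronic energy above the complex of the two partners at B3LYP-D3(BJ)/def2-SVP in the gas phase that comes to 75.8 kcal/mol. The blind forecast of 60.0 kcal/mol for the barrier in electronic energy above the complex of the two partners at B3LYP-D3(BJ)/def2-SVP in the gas phase came out 15.8 kcal/mol too low. Across the whole step there is a reaction energy in electronic energy between the minima at the two ends of the path at B3LYP-D3(BJ)/def2-SVP in the gas phase that comes to -4.5 kcal/mol.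

Next comes the cost of reshaping each partner. The electronic distortion energy of partner A at B3LYP-D3(BJ)/def2-SVP in the gas phase, 8.6 kcal/mol, is smaller than that of partner B, 113.4 kcal/mol. Set beside these distortions is an electronic interaction energy of -54.5 kcal/mol between the two distorted partners at the transition state at B3LYP-D3(BJ)/def2-SVP in the gas phase. For the frontier orbitals, the gap from the HOMO of partner B to the LUMO of partner A at B3LYP-D3(BJ)/def2-SVP, 7.0 eV, is larger than the gap from the HOMO of partner A to the LUMO of partner B at B3LYP-D3(BJ)/def2-SVP, 5.9 eV. Charges are IAO charges and bond orders are Wiberg bond orders in the IAO basis. As for the charge on each partner, partner A has given up 0.54 e of charge at the transition state.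

The geometry of the saddle point can now be followed bond by bond. For the breaking carbon-carbon bond, the path starts with C2-C4 at 1.49 Å at the reactant end of the path, and the saddle point has C2-C4 at 2.37 Å at the transition state. For the forming carbon-nitrogen bond, the saddle point has C4-N6 at 1.50 Å, and the path ends with C4-N6 at 1.38 Å at the product end of the path. On the carbon side of the migrating hydrogen, the path ends with C2-H6 at 1.10 Å, and the saddle point has C2-H6 at 1.87 Å at the transition state. The forecast of 1.50 Å for C2-H6 came out 0.37 Å too short. On the nitrogen side, the path starts with N6-H6 at 1.02 Å at the reactant end of the path, and the saddle point has N6-H6 at 1.07 Å at the transition state. The forecast of 1.30 Å for N6-H6 came out 0.23 Å too long. C2-H6 makes up 90% of the stretching of the four forming and breaking bonds in the imaginary mode.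

What remains is how far each bond has come. Along the path the bonds change in one stage, and along the path C4-N6 changes before C2-H6. C4-N6 has made 77% of its change in bond order at the transition state, and C2-C4 has made 77% of its change in bond order. C2-H6 has made 12% of its change in bond order, and N6-H6 has made 22% of its change in bond order. The four forming and breaking bonds have made 47% of their change in bond order on average, with a synchronicity of 0.58 at the transition state. The blind forecast that the transition state would be central holds: the saddle point is central.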